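The groups at the reacting atoms can be read straight off the drawing: `COC(=O)[C@@H:6]([CH3:8])[O:2][C:4](C(F)(F)F)=[O:7]>>COC(=O)[CH:6]=[CH2:8].FC(F)(F)[C:4](=[O:2])[OH:7]`. As drawn, from left to right, this step is an ester pyrolysis (syn elimination of an acid from a carboxylic or carbonic ester).

The starting material `COC(=O)[C@@H:6]([CH3:8])[O:2][C:4](=[O:7])C(F)(F)F` carries two ester groups on a short carbon chain, and C6 stands between them. This stereocentre bears four different things: a hydrogen, a methyl ester group, the methyl carbon C8 and the oxygen O2. O2 is bonded on its other side to the carbonyl carbon C4, and C4 bears the trifluoromethyl group and the carbonyl oxygen O7. C8 has three hydrogens, and H8 is the one that moves. O7 and H8 sit on opposite ends of the reacting part of the molecule, with C4, O2, C6 and C8 lying between them along the chain of bonds.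

One molecule goes in and two come out. Two bonds break, H8-C8 and C6-O2, and one bond forms, H8-O7. At the saddle point the reacting atoms form a ring of six atoms: H8, C8, C6, O2, C4 and O7. The methyl ester group and the trifluoromethyl group take no part in the bond changes as drawn; each stays on the carbon that bore it.

On the carbon side, C8-C6 rises to a double bond, and this is what is new in `[CH2:8]=[CH:6]C(=O)OC`, methyl acrylate: C8 is now a methylene end, and C6 is no longer a stereocentre. On the other side, O2-C4 rises to a double bond and C4-O7 drops to a single bond, which gives `[O:2]=[C:4]([OH:7])C(F)(F)F`, trifluoroacetic acid: O7 now bears the former H8, and O2 is the carbonyl oxygen.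

Both barriers count from the reactant at its lowest located minimum, at B3LYP-D3(BJ)/def2-SVP, with geometries and harmonic frequencies of that level, as an ideal gas at 298.15 K and 1 atm; in this class one molecule passes through the saddle point. The Gibbs free energy of activation is the electronic barrier plus the changes in zero-point energy and thermal enthalpy, plus the entropy term, which is minus the temperature times the change in entropy. The barrier goes from 45.4 kcal/mol in electronic energy to 42.4 kcal/mol in free energy: by -3.0 kcal/mol. Over 208 counted reactions of the class: a median of -4.8 kcal/mol, -5.8 kcal/mol to -3.8 kcal/mol for four in five; here it lies over that range. What to try on a further reaction of the class: take off 4.8 kcal/mol, allow a margin of 1.0 kcal/mol; at least four cases in five stayed inside that. Here: 40.6 kcal/mol with the median correction, 42.4 kcal/mol by the calculation: 1.8 kcal/mol apart, outside the margin.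

How often such an estimate holds was counted on some computed cases of the class; for further cases it may hold less often.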